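Question: how high is the barrier when `C[C:1]#[N+:7][O-:5]` adds to `C/[CH:8]=[CH:3]\Cl` to give `CC1=NO[C@H](Cl)[C@@H]1C`, and which quantities can carry that name?

Read the drawn structures. C1 bears a methyl group and is triply bonded to N7, which carries the formal positive charge; O5 carries the negative one. In the alkene C8 bears a methyl group and C3 bears chlorine, on the same side of the double bond. C1-C8 forms and O5-C3 forms, C1-N7 drops to a double bond, and C8-C3 drops to a single bond. The product is a ring of five atoms.

The forecaster reasoned that the two methyl groups would press on the new carbon-carbon bond. It reasoned that both alkene substituents would face the incoming partner, so the barrier should lie above that of an unsubstituted alkene. The trade of two pi bonds for two sigma bonds should release much energy. The forecaster thought that chlorine and methyl would stabilise the alkene, and that the neighbouring ring substituents would cost the product something.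

For every energy that comes next, barriers are counted from the separated molecules; unless something else is named they are given in electronic energy, in the gas phase, at ωB97M-V/def2-TZVP//B3LYP-D3(BJ)/def2-SVP. The saddle point then stands at a barrier of 17.2 kcal/mol in electronic energy above the separated molecules at ωB97M-V/def2-TZVP//B3LYP-D3(BJ)/def2-SVP in the gas phase. On the height, the blind forecast of 15.0 kcal/mol for the barrier in electronic energy above the separated molecules at ωB97M-V/def2-TZVP//B3LYP-D3(BJ)/def2-SVP in the gas phase lies 2.2 kcal/mol under the calculated value. The blind forecast of -41.0 kcal/mol for the reaction energy in electronic energy between the separate, relaxed molecules of the two sides at ωB97M-V/def2-TZVP//B3LYP-D3(BJ)/def2-SVP in the gas phase lies 9.2 kcal/mol over the calculated value.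

Now the kind of energy. With vibrational ground levels included the calculation gives a barrier of 18.2 kcal/mol in electronic energy with zero-point energy above the separated molecules at ωB97M-V/def2-TZVP//B3LYP-D3(BJ)/def2-SVP in the gas phase. The enthalpy of activation is the difference in enthalpy between the transition state and the chosen starting point. Here it is a barrier of 17.5 kcal/mol in enthalpy above the separated molecules at ωB97M-V/def2-TZVP//B3LYP-D3(BJ)/def2-SVP in the gas phase. The next kind yields a barrier of 29.8 kcal/mol in free energy (harmonic, 1 atm) above the separated molecules at ωB97M-V/def2-TZVP//B3LYP-D3(BJ)/def2-SVP in the gas phase. Treating the low modes differently leads to a barrier of 30.1 kcal/mol in free energy (low modes after Grimme, 1 atm) above the separated molecules at ωB97M-V/def2-TZVP//B3LYP-D3(BJ)/def2-SVP in the gas phase. Changing the standard state as well leaves a barrier of 28.2 kcal/mol in free energy (low modes after Grimme, 1 M) above the separated molecules at ωB97M-V/def2-TZVP//B3LYP-D3(BJ)/def2-SVP in the gas phase.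

Finally the starting point of the count. The two partners also form a complex, and from there the same saddle point has a barrier of 21.3 kcal/mol in electronic energy above the complex of the two partners at ωB97M-V/def2-TZVP//B3LYP-D3(BJ)/def2-SVP in the gas phase.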